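A: Start with the groups in the drawing, `O=[C:3]1[CH2:7][CH:6]=[C:2](Cl)[C@H:8](c2ccccc2)[O:9]1>>O=[C:3]=[O:9].Cl/[C:2]([CH:6]=[CH2:7])=[CH:8]\c1ccccc1`. The ring as drawn has six atoms and is a lactone. C3 is the carbonyl carbon: it carries the exocyclic oxygen and is bonded to the ring oxygen O9 and to C7. C7 is a methylene group that joins C3 to C6. C6 and C2 form the ring double bond, and C2 bears the chlorine. C8 sits between C2 and O9, and it carries the phenyl group.

B: And what leaves the ring?

A: The right-hand side shows carbon dioxide, `O=[C:3]=[O:9]`, and the diene `[CH2:7]=[CH:6]/[C:2](Cl)=[CH:8]/c1ccccc1`. So C3 and O9 depart as a unit with the exocyclic oxygen. The chlorine stays on C2 and the phenyl group stays on C8.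

B: Bond by bond?

A: C7-C3 breaks and C8-O9 breaks. O9-C3 rises to a double bond. C7-C6 rises to a double bond, C2-C8 rises to a double bond, and C6-C2 drops to a single bond. As drawn, from left to right, this step is a retro-hetero-Diels-Alder loss of carbon dioxide from a 3,6-dihydro-2-pyranone to a diene.

B: Before any numbers, what would one expect from the structures?

A: The forecaster expected one cyclic transition state and a single passage through it, with no intermediate.

B: Would the two breaking bonds go at the same pace?

A: The forecaster thought they would differ. It reasoned that loosening C8-O9 would put partial positive or radical character on C8, and that the phenyl ring and the developing allylic system would delocalize it. It reasoned that the oxygen would gain stabilization on moving toward carboxylate-like character on C3. It argued that C7 would have only the adjacent alkene to help, and that C3 would gain little until the oxygen side had rearranged. The forecaster concluded that C8-O9 would be clearly the more advanced bond at the transition state, with C7-C3 lagging and still substantial.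

B: And the position of the transition state, and its height?

A: The forecaster judged that the transition state would lie roughly midway along the path. It reasoned that benzylic and allylic stabilization at the carbon-oxygen end should hold the barrier down.

B: Then let us follow the path. On what terms?

A: Barriers are counted from the minimum at the reactant end of the path; unless something else is named they are given in electronic energy, in the gas phase, at B3LYP-D3(BJ)/def2-SVP. Bond orders are Wiberg bond orders in the IAO basis.

B: What is there to look at near the start of the stretch?

A: The two ring bonds that break, C7-C3 and C8-O9. At 1% of the stretch of the path in which the bonds change the electronic energy at B3LYP-D3(BJ)/def2-SVP in the gas phase is 12.6 kcal/mol above the minimum at the reactant end of the path, with C7-C3 at 1.52 Å (bond order 0.95), C8-O9 at 1.57 Å (0.84).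

B: Now the summit. Where does it sit?

A: The transition state lies at 54% of the stretch of the path in which the bonds change. The climb there comes out as a 34.4 kcal/mol barrier in electronic energy above the minimum at the reactant end of the path at B3LYP-D3(BJ)/def2-SVP in the gas phase. Right beside it stands a 42.1 kcal/mol barrier in electronic energy above the minimum at the reactant end of the path at ωB97M-V/def2-TZVP//B3LYP-D3(BJ)/def2-SVP in the gas phase. On the height, the blind forecast of 32.0 kcal/mol for the barrier in electronic energy above the minimum at the reactant end of the path at B3LYP-D3(BJ)/def2-SVP in the gas phase lies 2.4 kcal/mol under the calculated value. The blind forecast that the transition state would be central holds: judged by how far the bond changes have come, the transition state is central.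

B: Which of the two breaking bonds moves first?

A: Follow each one through its change. C8-O9 reaches half of its change at 40% of the stretch of the path in which the bonds change, and C7-C3 reaches half of its change at 65% of that stretch. At the transition state, C7-C3 is less advanced than C8-O9. As for the sequence, the blind forecast that C8-O9 would change before C7-C3 along the path holds: along the path C7-C3 lags behind C8-O9.

B: How many stages does the path have?

A: The forecast that the path would run in one stage holds: the path has a single stage.

B: What remains to look at past the saddle point?

A: The same two ring bonds once more. At 74% of the stretch of the path in which the bonds change the electronic energy at B3LYP-D3(BJ)/def2-SVP in the gas phase is 28.9 kcal/mol above the minimum at the reactant end of the path, with C7-C3 at 1.99 Å (bond order 0.33), C8-O9 at 2.36 Å (0.08). At 74% of that stretch the path is not yet at its end: the energy there lies 32.9 kcal/mol above the minimum at the product end of the path. The calculation gives a -4.0 kcal/mol reaction energy in electronic energy between the minima at the two ends of the path at B3LYP-D3(BJ)/def2-SVP in the gas phase.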